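`c1coc([C@@H:9]([CH:1]=[CH2:4])[O:3][C:6]#[N:7])c1`

A furan ring, a vinyl group and an oxygen bearing a cyano group all sit on C9 in the reaction as drawn: `c1coc([C@@H:9]([CH:1]=[CH2:4])[O:3][C:6]#[N:7])c1>>c1coc(/[CH:9]=[CH:1]\[CH2:4][N:7]=[C:6]=[O:3])c1`. The step drawn here, read from left to right, is a [3,3]-sigmatropic rearrangement of an allylic cyanate or thiocyanate to an isocyanate or isothiocyanate. C9 also carries one hydrogen and is drawn with one defined configuration. It is bonded to the furan ring at the ring carbon next to the ring oxygen. The vinyl group is joined to C9 through C1, and its outer end, C4, is a methylene carbon. In the cyano group, C6 is bonded to O3 and held to N7 by a triple bond. N7-C4 forms as a new bond, and O3-C9 breaks. C6-O3 rises to a double bond and N7-C6 drops to a double bond, which leaves an isocyanate group with N7 on C4. C9-C1 rises to a double bond, and C1-C4 drops to a single bond. That double bond carries the furan ring on C9 and the methylene carbon C4 on C1, drawn on the same side. C9 is no longer a stereocentre in the product. At the saddle point the reacting atoms form a ring of six atoms. No structure was relaxed in a solvent model: each such model acts on the gas-phase geometries as they are; barriers are heights above the reactant at its lowest located minimum; one level serves throughout, B3LYP-D3(BJ)/def2-SVP, and the energies are electronic. This step has a barrier of 3.9 kcal/mol in a conductor-like polarizable continuum model of acetonitrile and one of 3.2 kcal/mol in the SMD (solvation model based on density) continuum model of acetonitrile, a shift of -0.7 kcal/mol with the change of model. In the class as counted, 384 steps, the same change of model shifts the barrier by -0.7 kcal/mol in the median, and by -1.3 kcal/mol to -0.3 kcal/mol in eight of ten; this step belongs to those counted and lies within that span. As for a further step of this class, take 0.7 kcal/mol off the value in the conductor-like model of acetonitrile, and the result estimates that step's barrier in the SMD model of acetonitrile, in most cases within 0.6 kcal/mol, the span's greatest distance from the median; that margin is on the change of model alone; more than half of the median shift is margin here (0.6 kcal/mol of 0.7 kcal/mol): the direction carries to a further step, the size much less so. Put to this step, the rule gives 3.9 kcal/mol less 0.7 kcal/mol, or 3.2 kcal/mol: to the tenth the barrier computed in the SMD model of acetonitrile; with nothing taken off the gap would be 0.7 kcal/mol.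

How often such an estimate holds was counted on some computed cases of the class; for further cases it may hold less often.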